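Look first at what sits around the reacting atoms in `CC[C:6](CC)([CH2:2]C)[S@@:7](C)=[O:5]>>CC[C:6](CC)=[CH:2]C.C[S:7][OH:5]`. The step drawn here, read from left to right, is a sulfoxide syn elimination. The starting sulfoxide, `CC[C:6](CC)([CH2:2]C)[S@@:7](C)=[O:5]`, has one carbon, C6, bonded to three ethyl groups and to the sulfur S7. Besides C6, S7 carries a methyl group and the oxygen O5, drawn with a double bond. C2 is the methylene carbon of one of those ethyl groups, next to C6, and it bears a methyl group and two hydrogens, one of them the named H2. H2 passes from C2 to O5: the H2-C2 bond breaks and the H2-O5 bond forms. The C6-S7 bond breaks as well, which takes the sulfur off the carbon skeleton. C2-C6 rises to a double bond. The hydrocarbon product is the alkene `C[CH:2]=[C:6](CC)CC`, where C6 holds two ethyl groups and C2 holds a methyl group and one hydrogen. The sulfur product is `C[S:7][OH:5]`, a small molecule in which S7 carries the methyl group and is singly bonded to O5, and O5 bears the former H2. No structure was relaxed in a solvent model: each such model acts on the gas-phase geometries as they are; every barrier here is an electronic energy at B3LYP-D3(BJ)/def2-SVP; a barrier is counted from the reactant at its lowest located minimum. This step has a barrier of 20.8 kcal/mol in the gas phase and one of 22.7 kcal/mol in a conductor-like polarizable continuum model of acetonitrile: a change of +1.9 kcal/mol. In the class as counted, 127 steps, eight of ten shifts lie from +0.8 kcal/mol to +3.0 kcal/mol, around a median of +2.0 kcal/mol; this step belongs to those counted and lies within that span. As for a further step of this class, its barrier in the gas phase plus 2.0 kcal/mol stands for the one in the conductor-like model of acetonitrile, in most cases within 1.2 kcal/mol, the span's greatest distance from the median; what the margin covers is the shift's spread among the counted steps, not a model's error; with 1.2 kcal/mol of margin on 2.0 kcal/mol, eight cases of ten share the sign of the shift, while its size runs from +0.8 kcal/mol to +3.0 kcal/mol: which way is settled, how far is not. Worked through for this step, 20.8 kcal/mol plus 2.0 kcal/mol equals 22.8 kcal/mol, beside 22.7 kcal/mol computed in the conductor-like model of acetonitrile; the gap, 0.1 kcal/mol, lies inside the margin; the barrier in the gas phase, left as it is, lies 1.9 kcal/mol from the value computed in the conductor-like model of acetonitrile.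

How often such an estimate holds was counted on some computed cases of the class; for further cases it may hold less often.

On the same geometries the more reliable ωB97M-V/def2-TZVP gives this step a gas-phase barrier of 32.5 kcal/mol.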